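How high is the barrier of the step `CC(C)/[CH:1]=[S+:7]/[O-:8].CNC(=O)[CH:6]=[CH2:3]>>CNC(=O)[C@@H:6]1[O:8][S:7][C@H:1](C(C)C)[CH2:3]1`, and what do the forming bonds look like at its transition state?

The forecaster could see the two structures, the bonds that change, the level and the medium, and it could see no number of the calculation. The step drawn here, read from left to right, is a 1,3-dipolar cycloaddition of a sulfine (a thiocarbonyl oxide) to an alkene. Partner A is `CC(C)/[CH:1]=[S+:7]/[O-:8]`, which bears C1, S7 and O8, and partner B is `[CH2:3]=[CH:6]C(=O)NC`, which bears C3 and C6.

The drawn structures show the following. C1 carries the isopropyl group and a double bond to S7, S7 has a formal positive charge, and O8 has a formal negative charge. C3 is the methylene end of the alkene, and C6 bears the amide group. The new bonds C1-C3 and O8-C6 close a five-membered ring of O8, S7, C1, C3 and C6. C1-S7 and C3-C6 are drawn double in the reactants and single in the ring.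

The forecaster reasoned that the sulfine would act as a dipole with a richer carbon end and an oxygen end that would bond only weakly early on. It reasoned that C3 would carry the larger coefficient of the empty orbital of the alkene, so that the main contact should run from C1 to C3, with O8 reaching C6 only later. The forecaster thought the isopropyl group on C1 would add a cost at that contact and stretch it slightly. It expected a carbon-carbon distance clearly shorter than the carbon-oxygen distance at the saddle point. The forecaster judged that both bonds would be under way and neither close to its final length, and it concluded that the transition state would lie central between the reactants and the product ring. The forecaster argued that a withdrawing group on the alkene and a reactive, polarizable dipole should bring the barrier below that of an unactivated alkene. It expected the lost conjugation of the sulfine and the assembly of the ring around sulfur to cost energy all the same.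

Now the calculation. Barriers are counted from the separated molecules; unless something else is named they are given in electronic energy, in the gas phase, at ωB97M-V/def2-TZVP//B3LYP-D3(BJ)/def2-SVP. The frontier orbitals of the two molecules are the place to begin. Partner A has the HOMO of partner A at -6.7 eV at B3LYP-D3(BJ)/def2-SVP and the LUMO of partner A at -1.9 eV at B3LYP-D3(BJ)/def2-SVP. Partner B has the HOMO of partner B at -6.9 eV at B3LYP-D3(BJ)/def2-SVP and the LUMO of partner B at -1.0 eV at B3LYP-D3(BJ)/def2-SVP. The gap from the HOMO of partner A to the LUMO of partner B at B3LYP-D3(BJ)/def2-SVP, 5.7 eV, is larger than the gap from the HOMO of partner B to the LUMO of partner A at B3LYP-D3(BJ)/def2-SVP, 5.0 eV.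

Distortion and interaction come next. The 15.9 kcal/mol of electronic energy to distort partner A, the 8.7 kcal/mol of electronic energy to distort partner B and the electronic interaction energy of -22.1 kcal/mol between them add up to the barrier of 2.5 kcal/mol in electronic energy above the separated molecules at B3LYP-D3(BJ)/def2-SVP in the gas phase.

Two continuum media enter at this stage. Going from the gas phase to the SMD (solvation model based on density) continuum model of toluene at B3LYP-D3(BJ)/def2-SVP, in electronic energy, raises the barrier, counted from the separated molecules, by 2.2 kcal/mol. Going from the gas phase to the SMD (solvation model based on density) continuum model of acetonitrile at B3LYP-D3(BJ)/def2-SVP, in electronic energy, raises the barrier, counted from the separated molecules, by 3.2 kcal/mol.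

The height of the barrier across the methods is the central question. With the saddle point and the minima on both sides kept as optimised at B3LYP-D3(BJ)/def2-SVP, the barrier in electronic energy above the separated molecules in the gas phase comes to 2.5 kcal/mol at B3LYP-D3(BJ)/def2-SVP, 3.1 kcal/mol at B3LYP-D3(BJ)/6-31G(d), 8.7 kcal/mol at M06-2X/6-311+G(d,p), 11.9 kcal/mol at ωB97X-D/6-311+G(d,p) and 14.4 kcal/mol at ωB97M-V/def2-TZVP. The blind forecast of 14.0 kcal/mol for the barrier in electronic energy above the separated molecules at ωB97M-V/def2-TZVP//B3LYP-D3(BJ)/def2-SVP in the gas phase was 0.4 kcal/mol too low, which counts as a hit. For the step as a whole, the calculation places a reaction energy of -38.4 kcal/mol in electronic energy between the separate, relaxed molecules of the two sides at ωB97M-V/def2-TZVP//B3LYP-D3(BJ)/def2-SVP in the gas phase.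

The geometry of the saddle point is the next matter. The optimised structure carries a single imaginary frequency of 381i cm-1. C1-C3 makes up 74% of the stretching of the two forming bonds in the imaginary mode, and O8-C6 makes up 26% of the stretching of the two forming bonds in the imaginary mode. The carbon-carbon contact comes out as a C1-C3 distance of 2.07 Å at the transition state. The forecast of 2.20 Å for C1-C3 was 0.13 Å too long, which counts as a hit. The carbon-oxygen contact comes out as an O8-C6 distance of 2.32 Å. The forecast of 2.50 Å for O8-C6 was 0.18 Å too long. The finished ring has a C1-C3 distance of 1.55 Å at the product end of the path and an O8-C6 distance of 1.42 Å.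

What remains is the position of the saddle point along the path. The charges are IAO charges and the bond orders are of Wiberg's kind, in the IAO basis, at B3LYP-D3(BJ)/def2-SVP. The new bonds stand at a C1-C3 bond order of 0.48 at the transition state and an O8-C6 bond order of 0.24. The bonds of the old framework stand at a C1-S7 bond order of 1.27, a C3-C6 bond order of 1.47 and an S7-O8 bond order of 1.18. C1-C3 has covered 47% of the way to its product bond order, and O8-C6 has covered 25% of the way to its product bond order. The two forming bonds have made 36% of their change in bond order on average. The blind forecast that the transition state would be central does not hold: the transition state is early.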